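How far along its path does the saddle point of this step lie, and where does that place stand among the steps of its class?

In the reaction as drawn, `Cl/[CH:4]=[CH:2]/COC/[CH:1]=[CH:7]/[CH:5]=[CH2:9]>>Cl[C@H:4]1[CH2:9][CH:5]=[CH:7][C@H:1]2COC[C@@H:2]21`, a chlorine atom sits on C4, which carries one hydrogen besides. Its double-bond partner C2 carries one hydrogen and a methylene group of the tether. That tether runs from C2 through a methylene group, an ether oxygen and a second methylene group to C1, and three atoms thus link C2 and C1. The oxygen is joined directly to neither of these two carbons: a methylene group stands between it and each of them. C1 carries one hydrogen and is double-bonded to C7. C7 is singly bonded to C5, and C5 is double-bonded to C9, a methylene end. C7 and C5 carry one hydrogen each and no other group. Chlorine is the one atom other than carbon and hydrogen on any of the six reacting atoms. Both substituted double bonds are drawn E.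

As drawn, from left to right, this step is an intramolecular Diels-Alder reaction.

The reactant is one open chain that holds both partners: the diene runs over C1, C7, C5 and C9, and the dienophile is the double bond between C4 and C2. Two bonds form. C9-C4 joins the methylene end to the carbon that bears chlorine, and C1-C2 joins the two carbons that bear the tether. No bond breaks. Four drawn bonds change their order: C4-C2 drops to a single bond, C9-C5 drops to a single bond, C7-C1 drops to a single bond, and C5-C7 rises to a double bond.

The product is bicyclic: a six-membered carbocycle is fused to a five-membered ring that holds the oxygen. In it, C4 bears the chlorine and is bonded to C9, which is now a ring methylene group. C1 and C2 are the two ring-fusion carbons, and each bears a methylene group of the oxygen bridge. The one remaining double bond stands between C5 and C7. C4, C1 and C2 are stereocentres in the product, and the reactant has none.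

Energies are electronic, at B3LYP-D3(BJ)/def2-SVP in the gas phase, counted from the minimum at the reactant end of the path; how far a bond has come means the share made of its change in Wiberg bond order between the path's two ends. The step has a barrier of 22.8 kcal/mol and a reaction energy of -38.0 kcal/mol. At the saddle point C9-C4 measures 2.34 Å (bond order 0.33) and C1-C2 measures 2.18 Å (bond order 0.35). There the two forming bonds have come 34% of their way on the mean; in its class, 166 steps computed alike, the median is 35% and eight of ten lie between 33% and 38%: this step lies at the lower edge of that span, within a point of its end. These steps split at their median reaction energy, -36.3 kcal/mol: the more downhill half has its saddle points at a median of 34%, the other half at 37%: in this class the bonds have come less far at the saddle points of the more downhill steps; this step is of the more downhill half. Three classes computed alike, in the order of their median reaction energies, each with that median and with the median of how far the bonds have come at its saddle points: this step's own class, 166 steps: -36.3 kcal/mol, 35%; 251 steps of the kind a [2+2] cycloaddition of two ketenes to a 4-alkylidene beta-lactone (the diketene type): -30.8 kcal/mol, 33%; 58 steps of the kind a 1,5-electrocyclisation of a vinyldiazo compound to a 3H-pyrazole: -2.4 kcal/mol, 41%. Within 3 points of the median of this step's class: there lie eight of ten or more of its steps, and so much a next step of the class has to allow for; less far the more downhill that next step is. At the more reliable ωB97M-V/def2-TZVP the median reaction energy for the 1,5-electrocyclisation of a vinyldiazo compound to a 3H-pyrazole would be about -9 kcal/mol in place of -2.4 kcal/mol.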